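`[RhH2+:3]<-1<-2(<-[P:1](C)(c3ccccc3[P:4]2(C)C)C)(<-[OH]C)<-[CH2:2]=[CH:5]1CCN(c1c(Br)cccc1Br)C1NCCN=1`

The organic partner is a terminal alkene, held side-on on Rh3 through C2 and C5, and a chain from C5 leads to a nitrogen that carries a dibromophenyl ring and a cyclic guanidine. The step is `[RhH2+:3]<-1<-2(<-[P:1](C)(c3ccccc3[P:4]2(C)C)C)(<-[OH]C)<-[CH2:2]=[CH:5]1CCN(c1c(Br)cccc1Br)C1NCCN=1>>[RhH+:3]<-1([C@H:5]([CH3:2])CCN(c2c(cccc2Br)Br)C2=NCCN2)(<-[OH]C)<-[P:4](C)(c2ccccc2[P:1]1(C)C)C`. As drawn, the step is an insertion of an alkene into one rhodium-hydrogen bond of a cationic dihydride. At the start Rh3 holds bis(dimethylphosphino)benzene and methanol. OrbMol v2 (a neural network potential) gave energies and coordinates. The system holds a single positive charge overall, and the counterion was left out. The alkene starts lined up with the bond from Rh3 to H3, so no turn is in the barrier.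

The blind forecast saw the drawing, the type of step and a note on the start, and no number. The forecaster took the metal to be cationic and electron-poor, and placed H3 probably opposite a phosphorus of the rigid chelate, where that position weakened Rh3-H3 and made H3 mobile. The methyl groups and the narrow bite angle seemed to leave room around the metal, and the aligned alkene seemed to need little reorganisation. The forecaster judged that H3 would go to the terminal C2 and leave C5 on the metal as a secondary alkyl, with the chain stabilising positive character on C5, the branching adding a modest cost and the distant tail mattering little. Methanol, a weak donor, was thought to keep the metal electrophilic, and an agostic contact from the new C2-H3 bond was thought to soften the saddle point. The forecaster therefore anticipated a low barrier, an early and exothermic crossing, and only moderate stretching of Rh3-H3 at the saddle point.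

OrbMol v2 was fitted to ωB97M-V/def2-TZVPD, and a small network trained at that level on like steps corrected the electronic energies. Zero-point energy is left out of the electronic energies, and a hydrogen moves in this step. Numbers mean gas-phase electronic energy, measured from the first minimum. The step passes over an activation barrier of 4.6 kcal/mol. The barrier rests on a single initial conformer. End minus start is -0.5 kcal/mol, too little to call one the lower. Forms with the ligands rearranged were not computed. On the barrier the forecaster offered 8.0 kcal/mol, which is 3.4 kcal/mol too high.

C2-H3 forms while Rh3-H3 and Rh3-C2 turn into an agostic contact. C2-H3 is 1.19 Å after the step, and at the end H3 and C2 are held by Rh3 in an agostic contact, which the drawing leaves out. No length is given for C2-H3 at the transition state, where the method is less sure. The former alkene unit becomes a secondary alkyl on Rh3, with C2 now a methyl group. C5-C2 stands at 1.42 Å at the saddle point, against 1.37 Å before the step and 1.49 Å after the step. Rh3-C5 passes from 2.14 Å in the transition state to 2.06 Å after the step. Rh3-C2 measures 2.24 Å at the saddle, against 2.25 Å before the step and 2.31 Å after the step. Before the step the angle C5-Rh3-H3 is about 105°, at the saddle point about 85°, after the step 70°. Within the chelate, Rh3-P4 is 2.35 Å before the step, 2.31 Å at the transition state and 2.22 Å after the step, while Rh3-P1 is 2.25 Å before the step, 2.30 Å at the transition state and 2.35 Å after the step. Rh3-H3 is 1.58 Å before the step, 1.63 Å at the saddle point and 1.84 Å after the step. On Rh3-H3 in the transition structure the forecaster said 1.68 Å, which is 0.05 Å too long.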